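`C/[N:8]=[CH:2]/[CH:9]=[C:3](/C1CC1)[CH3:6]`

A: On the left, N8 bears a methyl group and is double-bonded to C2, while C3 carries a cyclopropyl ring beside the methyl carbon C6, which holds H6.

B: And C9?

A: C9 links C2 to C3 and is double-bonded to C3. Drawn in full, the step is `C/[N:8]=[CH:2]/[CH:9]=[C:3](/C1CC1)[CH3:6]>>C[NH:8]/[CH:2]=[CH:9]\[C:3](C1CC1)=[CH2:6]`.

B: Which bonds change?

A: H6-N8 forms and H6-C6 breaks. C6-C3 rises to a double bond and C9-C2 rises to a double bond, while C3-C9 drops to a single bond and C2-N8 drops to a single bond.

A: As drawn, from left to right, this step is a [1,5] sigmatropic shift of hydrogen from a methyl group, cis to the imine carbon and facing the lone pair of nitrogen, to the nitrogen of a 1-azadiene, giving a dienamine.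

B: What would one expect from those structures alone?

A: The forecaster reasoned that H6 would cross the chain in a cyclic array with no intermediate. It expected one stage through a single transition state. The forecaster assumed that the two bonds to H6 would change together.

B: And the position of the transition state?

A: The forecaster pictured a hydrogen transfer sitting midway in geometry, and it concluded that the transition state would be central.

B: And the height?

A: The forecaster reasoned that the migrating hydrogen would have no polar assistance, and it expected a barrier on a par with the all-carbon case.

B: What conventions do the numbers follow?

A: Unless the sentence names something else, read every energy as electronic energy at B3LYP-D3(BJ)/def2-SVP in the gas phase and every barrier as measured from the minimum at the reactant end of the path. The charges are IAO charges and the bond orders are of Wiberg's kind, in the IAO basis.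

B: Where does H6 stand between C6 and N8 near the start of the stretch?

A: 3% into the stretch of the path in which the bonds change, the electronic energy at B3LYP-D3(BJ)/def2-SVP in the gas phase stands at 8.7 kcal/mol above the minimum at the reactant end of the path; H6-N8 is 1.93 Å long (bond order 0.05), H6-C6 is 1.10 Å long (0.88).

B: Where does the transition state lie?

A: The transition state comes at 46% of the stretch of the path in which the bonds change.

B: And its character, judged by bond order?

A: The blind forecast that the transition state would be central holds: at the transition state the two forming and breaking bonds stand, on average, at 53% of their change in bond order; under 40% counts as early and over 60% as late, so it is central; the per cent of the stretch measures something else, the place on the way.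

B: Do H6-C6 and H6-N8 change together or one after the other?

A: H6-C6 reaches half of its change at 44% of the stretch of the path in which the bonds change, and H6-N8 reaches half of its change at 45% of that stretch. At the transition state, H6-C6 and H6-N8 are about equally far along. The blind forecast that the two bonds would change together along the path is left without a verdict here.

B: How high is the climb?

A: The calculation gives a barrier that comes to 28.8 kcal/mol above the minimum at the reactant end of the path, in electronic energy at ωB97M-V/def2-TZVP//B3LYP-D3(BJ)/def2-SVP in the gas phase. Next to it stands a barrier that comes to 25.1 kcal/mol above the minimum at the reactant end of the path, in electronic energy at B3LYP-D3(BJ)/def2-SVP in the gas phase. The blind forecast of 36.0 kcal/mol for the barrier in electronic energy above the minimum at the reactant end of the path at B3LYP-D3(BJ)/def2-SVP in the gas phase lies 10.9 kcal/mol over the calculated value.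

B: How many stages does the path have?

A: The blind forecast that the path would run in one stage holds: the path has a single stage.

B: Where has H6 got to near the close of the stretch, with C6 and N8 in view?

A: 96% into the stretch of the path in which the bonds change, the electronic energy at B3LYP-D3(BJ)/def2-SVP in the gas phase stands at 10.8 kcal/mol above the minimum at the reactant end of the path; H6-N8 is 1.02 Å long (bond order 0.83), H6-C6 is 1.94 Å long (0.06). The path goes on beyond the point at 96% of that stretch: the energy there is still 6.5 kcal/mol above the minimum at the product end of the path. The calculation finds a 4.3 kcal/mol reaction energy between the minima at the two ends of the path, in electronic energy at B3LYP-D3(BJ)/def2-SVP in the gas phase.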